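The alkene `COC(=O)[C:4](OC(C)=O)=[CH2:3]` carries two groups on C4, an acetoxy group and a methyl ester group, and its other alkene carbon, C3, is a bare methylene end with two hydrogens. The partner `[CH:7]#[N+:6][CH2-:2]` is a chain of three heavy atoms: C7 carries one hydrogen and a triple bond to N6, N6 bears the formal positive charge, and C2 is a methylene carbon with the formal negative charge. Both ends of the chain are carbon, and so are both ends of the alkene, so two ways of joining them can be drawn. The reaction at hand takes one of them: `[CH:7]#[N+:6][CH2-:2].COC(=O)[C:4](OC(C)=O)=[CH2:3]>>COC(=O)[C@@:4]1(OC(C)=O)[CH:7]=[N:6][CH2:2][CH2:3]1`. Here the end C7, with its one hydrogen, meets C4, the carbon with both groups, and the methylene end C2 meets the methylene end C3. Two bonds form, C7-C4 and C2-C3, and C4-C3 drops to a single bond. The three atoms of the chain and the two of the alkene make a five-membered ring, and the ring of `COC(=O)[C@@:4]1(OC(C)=O)[CH:7]=[N:6][CH2:2][CH2:3]1` holds one nitrogen and four carbons. Around this ring, C4 stands next to C7 and C3, and N6 stands next to C7 and C2, so the two methylene carbons C2 and C3 are neighbours. In the product N6 and C7 share a double bond, and C7 still carries its one hydrogen. Neither formal charge remains in the drawn product. C4 now has four different neighbours, the ester carbon, the acetoxy oxygen, C3 and C7, and is a stereocentre drawn with one configuration. The acetoxy and ester groups stay on C4 unchanged, and every atom of both partners appears in the product.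

No structure was relaxed in a solvent: each number there rests on single points at the gas-phase geometries and is set against the gas phase; energies are electronic, at B3LYP-D3(BJ)/def2-SVP, the barrier counted from the complex of the two partners; 0.5 kcal/mol or less counts as about the same. At the saddle point of this step the carbonyl group of the methyl ester is s-cis to the reacting double bond. The calculation gives a barrier of 8.4 kcal/mol in the gas phase. In the conductor-like model acetonitrile lowers the barrier by 1.0 kcal/mol and toluene lowers it by 0.6 kcal/mol. In SMD acetonitrile lowers the barrier by 1.3 kcal/mol and toluene lowers it by 1.2 kcal/mol. The two continuum models part most for toluene: SMD gives a barrier 0.6 kcal/mol lower than the conductor-like model. By charge is meant the IAO charge. The labelled atoms are C7, N6 and C2 of the chain and C4 and C3 of the alkene; at them C7-C4 and C2-C3 form, C4-C3 drops to a single bond, and N6-C2 changes only in its computed bond order. At the transition state the labelled atoms bear 0.24 e less charge, signs aside, than at the reactant end of the path. Take 100 steps computed alike whose labelled atoms bear over 0.10 e less charge, signs aside, at the transition state: acetonitrile in the conductor-like model lowers the barrier in 31 of them, leaves it about the same in 36 and raises it in 33; this step is among the 31 with the lower barrier; in SMD acetonitrile lowers this step's barrier.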